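`FC(F)[CH2:1][OH:7].FC(F)[C:5](c1ccncc1)=[O:2]`

C1 carries a difluoromethyl group, the hydroxyl group O7-H7 and the hydrogen H1. C5 is a carbonyl carbon: it carries a second difluoromethyl group and a pyridine ring, with O2 double-bonded to it. The ring nitrogen sits opposite the ring carbon attached to C5. The reaction as drawn: `FC(F)[CH2:1][OH:7].FC(F)[C:5](c1ccncc1)=[O:2]>>FC(F)[CH:1]=[O:7].FC(F)[C@H:5](c1ccncc1)[OH:2]`.

The step drawn here, read from left to right, is an uncatalysed transfer of two hydrogens from an alcohol to a carbonyl group.

So H1 has to leave C1 for C5, and H7 has to leave O7 for O2. H1-C1 and O7-H7 break; H1-C5 and H7-O2 form. C1-O7 rises to a double bond, and C5-O2 drops to a single bond.

The forecaster reasoned that the difluoromethyl group next to C1 would make H1 a poorer hydride and raise the barrier. It reasoned that the same group on C5 and the pyridyl ring would make C5 a better acceptor and lower the barrier. The forecaster judged that the tight cyclic arrangement would still keep the barrier high. The proton on its way from O7 to O2 should be cheap and should run ahead of the hydride. The forecaster pictured alkoxide character on O7 that would then push H1 from C1 to C5. The forecaster assumed that a step close to thermoneutral would have a central transition state. It expected a single concerted stage with no intermediate.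

Now the path. For the numbers: what follows is electronic energy at B3LYP-D3(BJ)/def2-SVP in the gas phase, with each barrier counted from the complex of the two partners, wherever nothing else is named. By bond order is meant the Wiberg bond order in the IAO basis. Take H1 and H7 on the climb: once 24% of the stretch of the path in which the bonds change lies behind, the electronic energy at B3LYP-D3(BJ)/def2-SVP in the gas phase has come to 21.5 kcal/mol above the complex of the two partners; H1-C5 measures 1.64 Å (bond order 0.14), H7-O2 measures 1.44 Å (0.18), H1-C1 measures 1.13 Å (0.78), O7-H7 measures 1.00 Å (0.68).

Where does the transition state lie? 40% of the stretch of the path in which the bonds change lies before the transition state. The blind forecast that the transition state would be central holds: early or late is judged here by the bond orders: on average the four forming and breaking bonds have come 52% of their way at the transition state (early under 40%, late over 60%), which makes it central; the place on the way, in per cent of the stretch, is a second measure.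

How high is that saddle point? The calculation gives a barrier of 38.6 kcal/mol in electronic energy above the complex of the two partners at ωB97M-V/def2-TZVP//B3LYP-D3(BJ)/def2-SVP in the gas phase. The optimised path itself has a barrier of 33.0 kcal/mol in electronic energy above the complex of the two partners at B3LYP-D3(BJ)/def2-SVP in the gas phase. The blind forecast of 40.0 kcal/mol for the barrier in electronic energy above the complex of the two partners at B3LYP-D3(BJ)/def2-SVP in the gas phase turned out 7.0 kcal/mol too high.

Do H7-O2 and H1-C5 change together, or one after the other? Along the path H7-O2 and H1-C5 change together. On the sequence, the blind forecast that H7-O2 would change before H1-C1 along the path stays open: the calculation does not settle it. The forecast that the path would run in one stage holds: along the path the bonds change in one stage.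

Now H1 and H7 once more: once 98% of the stretch of the path in which the bonds change lies behind, the electronic energy at B3LYP-D3(BJ)/def2-SVP in the gas phase has come to 18.1 kcal/mol above the complex of the two partners; H1-C5 measures 1.11 Å (bond order 0.85), H7-O2 measures 0.98 Å (0.79), H1-C1 measures 1.87 Å (0.06), O7-H7 measures 1.78 Å (0.07). The path goes on beyond the point at 98% of that stretch: the energy there is still 8.0 kcal/mol above the minimum at the product end of the path. The step carries a 10.1 kcal/mol reaction energy in electronic energy between the minima at the two ends of the path at B3LYP-D3(BJ)/def2-SVP in the gas phase. At this level and between these minima, the step is more uphill than the forecaster assumed in taking it as close to thermoneutral.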